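Look at the reactant, `CC[CH2:8][NH:1][CH:5]=[O:9]`, and see what sits around the reacting atoms. N1 carries three things: a hydrogen, the formyl carbon C5, and the methylene carbon C8, which is the head of a propyl chain. C5 bears one hydrogen and a double bond to O9. Now set the product beside it: `[H]/[N:1]=[CH:5]/[O:9][CH2:8]CC`. The propyl chain hangs from O9, N1 keeps its hydrogen, and the double bond is drawn between N1 and C5.

What has to change between the two drawings? C8-N1 breaks. C8-O9 forms. N1-C5 rises to a double bond, and C5-O9 drops to a single bond. Count the atoms involved: N1, C5, O9 and C8, so the reacting atoms close a ring of four at the saddle point, with the methylene carbon held between nitrogen and oxygen.

That raises the questions you ask of any group shift. How tightly does C8 hold its two partners at the saddle point? Which of its two bonds has changed by the greater share? And how do the charges sit on the atoms of the ring?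

Distances come before anything else. The calculation gives a C8-N1 distance of 1.46 Å in the reactant as the data set optimised it, and the new bond shows a C8-O9 distance of 1.46 Å in the product as the data set optimised it. At the saddle point the calculation gives lengths of 2.19 Å for C8-O9 and 2.28 Å for C8-N1 at the transition state.

Before you read bond orders, a word on definitions: the charges are IAO charges and the bond orders are of Wiberg's kind, in the IAO basis, at B3LYP-D3(BJ)/def2-SVP on the data set's geometries. For the methylene carbon the calculation gives a bond order of 0.37 for C8-N1 at the transition state and a bond order of 0.35 for C8-O9. How far has each come? On shares: C8-N1 has made 63% of its change in bond order, and C8-O9 has made 39% of its change in bond order. Set against each other, at the transition state, C8-N1 is further along than C8-O9. And the three-atom backbone? There the calculation finds a bond order of 1.59 for N1-C5 at the transition state and a bond order of 1.42 for C5-O9. On where the saddle point stands between the two sides: on average the two forming and breaking bonds stand at 51% of their change in bond order, and the transition state is central.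

Where does the charge sit? For nitrogen the calculation gives N1 with a charge of -0.33 e in the reactant as the data set optimised it, against N1 with a charge of -0.51 e at the transition state. For the carbon held between the two heteroatoms it gives C8 with a charge of -0.13 e in the reactant as the data set optimised it, against C8 with a charge of -0.05 e at the transition state.

Now you are ready for energies, and here is the convention: barriers are counted from the reactant as the data set optimised it; unless something else is named they are given in enthalpy, in the gas phase, at B97-D3/def2-mSVP. The energies at B97-D3/def2-mSVP are those of the data set of Grambow, Pattanaik and Green; the set checked that the motion of the imaginary mode fits the bonds that change and reports no path followed down from the saddle point; bond orders, charges and any energy named at B3LYP-D3(BJ)/def2-SVP are ours, on the data set's geometries. How high is the climb? The calculation gives a 59.5 kcal/mol barrier in enthalpy at B97-D3/def2-mSVP in the gas phase (above the reactant as the data set optimised it). How do the two sides compare? The calculation gives a reaction energy of 17.8 kcal/mol in enthalpy at B97-D3/def2-mSVP in the gas phase (between the two sides as the data set optimised them). And the way back? For that direction it gives a reverse barrier of 41.7 kcal/mol in enthalpy at B97-D3/def2-mSVP in the gas phase (above the product as the data set optimised it).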